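The ring in which the bonds change has five atoms at the saddle point of this step, and I read it straight off the drawing: `C=CC[N:1]=[N+:5]=[N-:6].Fc1ccccc1[C:8]#[CH:9]>>C=CC[n:1]1[n:5][n:6][cH:9][c:8]1-c1ccccc1F`. The step drawn here, read from left to right, is a 1,3-dipolar cycloaddition of an azide to an alkyne. The azide brings its row of three nitrogens, N1, N5 and N6, with the chain carrying the terminal double bond on N1. The alkyne brings C8, which carries the fluorinated benzene ring, and C9, which carries the hydrogen. Two new bonds close the product ring: N1-C8 and N6-C9. N1 and C8 are joined in the product, so the benzene ring ends up on the carbon next to the nitrogen with the chain.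

The saddle point and the minima on both sides were optimised at B3LYP-D3(BJ)/def2-SVP, and every other level here is a single point on those geometries. As someone who reads such numbers before planning a reaction, I have two questions. How high is the barrier, and how far does that number differ from one level to the next? In what follows, the level is B3LYP-D3(BJ)/def2-SVP in the gas phase, the energies are given in electronic energy and a barrier is counted from the separated molecules, unless something else is named.

Start with the shifts, and with the dispersion term on its own. At B3LYP-D3(BJ)/def2-SVP, in electronic energy, the D3(BJ) dispersion term lowers the barrier, counted from the separated molecules, by 9.1 kcal/mol. Next comes a change of basis set alone: from B3LYP-D3(BJ)/def2-SVP to B3LYP-D3(BJ)/6-31G(d)//B3LYP-D3(BJ)/def2-SVP the barrier, counted from the separated molecules, falls by 1.1 kcal/mol; both barriers are in electronic energy in the gas phase. A different functional on the same basis set gives this: from B3LYP-D3(BJ)/def2-SVP to PBE0-D3(BJ)/def2-SVP//B3LYP-D3(BJ)/def2-SVP the barrier, counted from the separated molecules, moves by 0.1 kcal/mol: the two values count as about the same; both barriers are in electronic energy in the gas phase. The next level changes both functional and basis set: from B3LYP-D3(BJ)/def2-SVP to ωB97M-V/def2-TZVP//B3LYP-D3(BJ)/def2-SVP the barrier, counted from the separated molecules, rises by 5.9 kcal/mol; both barriers are in electronic energy in the gas phase. The last level returns to the basis set of the geometry's own level: from B3LYP-D3(BJ)/def2-SVP to ωB97X-D/def2-SVP//B3LYP-D3(BJ)/def2-SVP the barrier, counted from the separated molecules, rises by 3.7 kcal/mol; both barriers are in electronic energy in the gas phase.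

Now the barriers themselves, in the same order. With the saddle point and the minima on both sides kept as optimised at B3LYP-D3(BJ)/def2-SVP, the barrier in electronic energy above the separated molecules in the gas phase comes to 12.6 kcal/mol at B3LYP-D3(BJ)/def2-SVP, 21.7 kcal/mol at B3LYP/def2-SVP, 11.5 kcal/mol at B3LYP-D3(BJ)/6-31G(d), 12.5 kcal/mol at PBE0-D3(BJ)/def2-SVP, 18.5 kcal/mol at ωB97M-V/def2-TZVP and 16.3 kcal/mol at ωB97X-D/def2-SVP.

That leaves the other end of the path, the two starting molecules against the drawn product `C=CCn1nncc1-c1ccccc1F`. The calculation places the step at a reaction energy that comes to -75.7 kcal/mol in electronic energy between the separate, relaxed molecules of the two sides at B3LYP-D3(BJ)/def2-SVP in the gas phase. Next in the same order stands a reaction energy that comes to -67.2 kcal/mol in electronic energy between the separate, relaxed molecules of the two sides at B3LYP/def2-SVP//B3LYP-D3(BJ)/def2-SVP in the gas phase. The change of basis set brings a reaction energy that comes to -77.1 kcal/mol in electronic energy between the separate, relaxed molecules of the two sides at B3LYP-D3(BJ)/6-31G(d)//B3LYP-D3(BJ)/def2-SVP in the gas phase. The first of the other functionals gives a reaction energy that comes to -84.8 kcal/mol in electronic energy between the separate, relaxed molecules of the two sides at PBE0-D3(BJ)/def2-SVP//B3LYP-D3(BJ)/def2-SVP in the gas phase. Then comes a reaction energy that comes to -75.3 kcal/mol in electronic energy between the separate, relaxed molecules of the two sides at ωB97M-V/def2-TZVP//B3LYP-D3(BJ)/def2-SVP in the gas phase. The series closes with a reaction energy that comes to -82.7 kcal/mol in electronic energy between the separate, relaxed molecules of the two sides at ωB97X-D/def2-SVP//B3LYP-D3(BJ)/def2-SVP in the gas phase.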